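`C[N:7]=[C:2]=NCc1ccccc1.C[C:1](=[O:6])[OH:3]`

Notes for later, straight from the drawing: a methyl group sits on N7 and a benzyl group on the other nitrogen of the carbodiimide `C[N:7]=[C:2]=NCc1ccccc1`, whose central carbon is C2, and a methyl group sits on C1 of the carboxylic acid `CC(=O)O`. The whole step as drawn: `C[N:7]=[C:2]=NCc1ccccc1.C[C:1](=[O:6])[OH:3]>>C[NH:7]/[C:2](=N/Cc1ccccc1)[O:6][C:1](C)=[O:3]`. The step drawn here, read from left to right, is an addition of a carboxylic acid to a carbodiimide over a ring of six, giving the O-acylisourea. Left side, two molecules. In the carbodiimide, N7-C2 is a double bond, the one of the two at C2 that the step touches. In the acid, O6 is the carbonyl oxygen on C1, and O3 is the hydroxyl oxygen, the one carrying H3. Right side, one molecule, the O-acylisourea `C[NH:7]/[C:2](=N/Cc1ccccc1)[O:6][C:1](C)=[O:3]`, and every atom of the two reactants is in it. No atom carries a formal charge on either side as drawn. Two bonds are new on the product side. N7-H3 forms, putting the acid's hydrogen on the nitrogen that bears the methyl group. C2-O6 forms, tying the carbodiimide's central carbon to what was the acid's carbonyl oxygen. One bond is gone: O3-H3 breaks, and O3 has no hydrogen left on the product side. In the same step N7-C2 drops to a single bond, so the product's N7 is a single-bonded nitrogen. The acid's two oxygens swap their roles as drawn. C1-O3 rises to a double bond, making O3 the carbonyl oxygen of the product. O6-C1 drops to a single bond, making O6 the oxygen that links C1 to C2. Both reaction energies are taken between the separate, relaxed molecules of the two sides, the reactant side's energy being taken off the product side's; the geometries, the harmonic frequencies and the energies all come from one level, B3LYP-D3(BJ)/def2-SVP in the gas phase; throughout this class two molecules become one; 298.15 K, every species an ideal gas at 1 atm. This step's reaction energy: -23.0 kcal/mol in electronic energy, -5.9 kcal/mol in free energy; the correction is +17.1 kcal/mol. The entropy term alone comes to +15.0 kcal/mol: the product is one molecule where two moved and turned freely, and that motion is now vibration; beside the entropy term stands +2.1 kcal/mol of zero-point energy and thermal enthalpy. Over 22,021 computed steps of every class in which two molecules become one (up to 28 non-hydrogen atoms), the median of the corrections is +18.1 kcal/mol and four in five fall between +16.1 kcal/mol and +19.7 kcal/mol; for a similar step of a class not counted here: add 18.1 kcal/mol to its electronic reaction energy; margin 2.0 kcal/mol. That count is mostly of cycloadditions, though, and a whole class of any kind can lie outside its margin, often at about 15 kcal/mol. Among 49 counted steps of this class the median correction is +15.1 kcal/mol; +14.5 kcal/mol to +16.5 kcal/mol holds four in five; this step's own correction lies over that range. The reaction energy in free energy of a further step of this class is estimated by its electronic reaction energy plus 15.1 kcal/mol, the margin being 1.4 kcal/mol, that range's farthest reach from its median; a margin here is on the correction alone, not on the reaction energy's own accuracy. On this step the coarser rule gives -4.9 kcal/mol against -5.9 kcal/mol computed: 1.0 kcal/mol apart, inside the coarser rule's margin of 2.0 kcal/mol. With the class's median instead, -23.0 kcal/mol plus 15.1 kcal/mol makes -7.9 kcal/mol, 2.0 kcal/mol away from the computed -5.9 kcal/mol, outside the class's margin of 1.4 kcal/mol; here the coarser rule comes nearer.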